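Which bonds have to be made and broken in `C[C:8](=[O:1])[N:2](c1ccc(C(F)(F)F)cc1)[SiH3:3]>>C/[C:8]([O:1][SiH3:3])=[N:2]\c1ccc(C(F)(F)F)cc1`, and what does each reacting atom bear on either side of the arrow?

The step drawn here, read from left to right, is a 1,3-shift of a silyl group from nitrogen to oxygen.

The bond to be made is Si3-O1 and the bond to be broken is Si3-N2, and two further bonds change their order, N2-C8 and C8-O1. The reactant is an amide of acetic acid whose nitrogen, N2, carries three groups: the carbonyl carbon C8, the silyl group through Si3, and a phenyl ring. That ring bears a trifluoromethyl group para to N2. C8 holds a methyl group, a double bond to O1 and a single bond to N2. O1 is the carbonyl oxygen and has C8 as its one partner. Si3 carries three hydrogens, with N2 as its fourth partner. The methyl group, the three hydrogens on Si3 and the aryl ring with its trifluoromethyl group stay as drawn on both sides of the arrow. N2 and O1 are attached to C8 in both structures.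

The product is a silyl imidate. Si3-O1 is its new bond, and Si3-N2 is lost. N2-C8 rises to a double bond, and C8-O1 drops to a single bond. O1 now bears C8 and Si3, and N2 now bears C8 and the aryl ring.

Both barriers are electronic energies in the gas phase, counted from the reactant at its lowest located minimum, on geometries from B3LYP-D3(BJ)/def2-SVP. This step's barrier reads 11.8 kcal/mol at B3LYP-D3(BJ)/def2-SVP and 10.3 kcal/mol at ωB97M-V/def2-TZVP, a move by -1.5 kcal/mol. Eight of ten of the 92 steps of its class computed alike show a move between -3.6 kcal/mol and -1.5 kcal/mol, with a median of -2.1 kcal/mol: this step lies at the upper edge of that span. What to allow for on a next step of this class computed alike: 1.5 kcal/mol around the barrier at B3LYP-D3(BJ)/def2-SVP with the class's median added, as in eight of ten or more of these steps. For this step the sum is 9.7 kcal/mol and the barrier at ωB97M-V/def2-TZVP 10.3 kcal/mol: 0.6 kcal/mol apart, within the allowance; with nothing added the two barriers lie 1.5 kcal/mol apart; this step is one of the 92 steps counted.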